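What can be read off the drawing before any number is asked for? The reactant is `c1ccc(O[C@H:3]([CH2:8][CH:1]=[CH2:5])[CH:6]=[CH2:4])cc1`. C3 carries three things besides its hydrogen: the phenoxy oxygen, the methylene C8 and the vinyl carbon C6. C6 is double-bonded to the terminal methylene C4. On the other side, C8 is joined to C1, and C1 is double-bonded to the terminal methylene C5. The chain C4, C6, C3, C8, C1, C5 thus has a double bond at each end and a single bond in its middle. The product is `c1ccc(O/[CH:3]=[CH:6]/[CH2:4][CH2:5][CH:1]=[CH2:8])cc1`. Comparing the two drawings, C5-C4 forms and C8-C3 breaks. C1-C8 rises to a double bond and C3-C6 rises to a double bond. C5-C1 drops to a single bond, and C6-C4 drops to a single bond. In the product the oxygen sits on a carbon of a double bond. At the transition state the reacting atoms form a ring of six atoms, a chair.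

What would one say with the drawings alone? The forecaster reasoned that a lone pair of the phenoxy oxygen could feed into the weakening bond at C3, so that this bond would stretch more easily. It therefore expected C8-C3 to change before C5-C4. The forecaster thought that the oxygen-bearing double bond of the product would make the step release energy, and that this together with the oxygen at the breaking bond should take something off the barrier of the unsubstituted chain. It expected a single saddle with no intermediate, hence one continuous stage. The transition state was guessed to be central.

Before any of this can be tested, two conventions have to be known. For the energies, what follows is electronic energy at B3LYP-D3(BJ)/def2-SVP in the gas phase wherever nothing else is named, with each barrier counted from the minimum at the reactant end of the path. For the bonds, by bond order is meant the Wiberg bond order in the IAO basis.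

Where do the two ends of the chain stand near the start of the stretch, and what has the energy come to there? In the calculation, 5% into the stretch of the path in which the bonds change, the electronic energy at B3LYP-D3(BJ)/def2-SVP in the gas phase stands at 12.2 kcal/mol above the minimum at the reactant end of the path; C5-C4 is 2.55 Å long (bond order 0.06), C8-C3 is 1.63 Å long (0.90).

The next thing to know is where the top of the path lies. According to the computed path, the transition state lies at 49% of the stretch of the path in which the bonds change. What do the two bonds across the ring look like at that place? There, 49% into the stretch of the path in which the bonds change, the electronic energy at B3LYP-D3(BJ)/def2-SVP in the gas phase stands at 30.6 kcal/mol above the minimum at the reactant end of the path; C5-C4 is 2.15 Å long (bond order 0.42), C8-C3 is 2.10 Å long (0.45).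

How high is the climb, then? The path's own level yields a 30.6 kcal/mol barrier in electronic energy above the minimum at the reactant end of the path at B3LYP-D3(BJ)/def2-SVP in the gas phase. A single-point energy on the same geometries gives a 37.9 kcal/mol barrier in electronic energy above the minimum at the reactant end of the path at ωB97M-V/def2-TZVP//B3LYP-D3(BJ)/def2-SVP in the gas phase. On the height, the blind forecast of 29.0 kcal/mol for the barrier in electronic energy above the minimum at the reactant end of the path at B3LYP-D3(BJ)/def2-SVP in the gas phase came out 1.6 kcal/mol too low, which counts as a hit.

Is there anything on the way other than this one top? The blind forecast that the path would run in one stage holds: the path has a single stage. Concerning the place of the saddle point, the forecast that the transition state would be central holds: judged by how far the bond changes have come, the transition state is central.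

One question is left, that of the sequence of the two bonds across the ring. The computed path says that C8-C3 reaches half of its change at 47% of the stretch of the path in which the bonds change, and that C5-C4 reaches half of its change at 54% of that stretch. As to the sequence, the blind forecast that C8-C3 would change before C5-C4 along the path has the numbers leaning its way: they put C8-C3 ahead, though not by enough on every measure for a firm call.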